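Question: for the step `C[C:1]([CH3:3])=[C:5](C)[C:9](C1CCCC1)=[O:7]>>C[C:1](=[CH2:3])/[C:5](C)=[C:9](/C1CCCC1)[OH:7]`, how high is the barrier at each level of theory, level by level, on the same optimised structures?

Answer. In the reactant, C1 carries two methyl groups, and one of these is C3, which holds the reacting hydrogen H3. C1 is double-bonded to C5. C5 carries a further methyl group and the carbonyl carbon C9, and C9 carries O7 and a cyclopentyl group. From the two drawings, H3-C3 breaks and H3-O7 forms. C3-C1 rises to a double bond and C1-C5 drops to a single bond. C5-C9 rises to a double bond and C9-O7 drops to a single bond. The product is therefore a conjugated dienol, with its hydroxyl group on C9.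

As drawn, from left to right, this step is a [1,5] sigmatropic shift of hydrogen from a methyl group, cis to the carbonyl group, to the oxygen of an enone or enal, giving a dienol.

The saddle point and the minima on both sides were optimised at B3LYP-D3(BJ)/def2-SVP in the gas phase, and every other level here is a single point on those structures. Three questions stand open. How high is the barrier at the geometry's own level? What does the dispersion term contribute to it? What do the other basis sets and functionals give for the barrier and the reaction energy?

Unless something else is named, an energy here is an electronic energy at B3LYP-D3(BJ)/def2-SVP in the gas phase and a barrier is counted from the reactant at its lowest located minimum. For the first question, the calculation gives a barrier of 26.6 kcal/mol at B3LYP-D3(BJ)/def2-SVP in the gas phase, in electronic energy, above the reactant at its lowest located minimum. The product side of the step comes with an 11.0 kcal/mol reaction energy at B3LYP-D3(BJ)/def2-SVP in the gas phase, in electronic energy, between the reactant and the product, each at its lowest located minimum.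

Removing the dispersion term leaves a barrier of 26.5 kcal/mol at B3LYP/def2-SVP//B3LYP-D3(BJ)/def2-SVP in the gas phase, in electronic energy, above the reactant at its lowest located minimum. The same single points yield a 10.7 kcal/mol reaction energy at B3LYP/def2-SVP//B3LYP-D3(BJ)/def2-SVP in the gas phase, in electronic energy, between the reactant and the product, each at its lowest located minimum. For the dispersion term itself, at B3LYP-D3(BJ)/def2-SVP, in electronic energy, the D3(BJ) dispersion term moves the barrier, counted from the reactant at its lowest located minimum, by 0.1 kcal/mol: the two values count as about the same.

Now the basis sets. Changing the basis set on that level brings a barrier of 30.3 kcal/mol at B3LYP/6-31G(d)//B3LYP-D3(BJ)/def2-SVP in the gas phase, in electronic energy, above the reactant at its lowest located minimum. Alongside it stands a 14.7 kcal/mol reaction energy at B3LYP/6-31G(d)//B3LYP-D3(BJ)/def2-SVP in the gas phase, in electronic energy, between the reactant and the product, each at its lowest located minimum. With B3LYP-D3(BJ)/def2-SVP as the reference, B3LYP/6-31G(d)//B3LYP-D3(BJ)/def2-SVP gives a barrier, counted from the reactant at its lowest located minimum, that is 3.7 kcal/mol higher, in electronic energy in the gas phase.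

With the dispersion term restored, a further basis set gives a barrier of 27.7 kcal/mol at B3LYP-D3(BJ)/def2-TZVP//B3LYP-D3(BJ)/def2-SVP in the gas phase, in electronic energy, above the reactant at its lowest located minimum. Its counterpart for the whole step is a 10.0 kcal/mol reaction energy at B3LYP-D3(BJ)/def2-TZVP//B3LYP-D3(BJ)/def2-SVP in the gas phase, in electronic energy, between the reactant and the product, each at its lowest located minimum.

Two other functionals remain, each named with its own basis set. The single points with the first of them yield a barrier of 29.3 kcal/mol at M06-2X/6-311+G(d,p)//B3LYP-D3(BJ)/def2-SVP in the gas phase, in electronic energy, above the reactant at its lowest located minimum. The reaction side there is an 8.7 kcal/mol reaction energy at M06-2X/6-311+G(d,p)//B3LYP-D3(BJ)/def2-SVP in the gas phase, in electronic energy, between the reactant and the product, each at its lowest located minimum. With B3LYP-D3(BJ)/def2-SVP as the reference, M06-2X/6-311+G(d,p)//B3LYP-D3(BJ)/def2-SVP gives a barrier, counted from the reactant at its lowest located minimum, that is 2.7 kcal/mol higher, in electronic energy in the gas phase.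

The last level carries the dispersion term again and has a barrier of 25.2 kcal/mol at PBE0-D3(BJ)/def2-SVP//B3LYP-D3(BJ)/def2-SVP in the gas phase, in electronic energy, above the reactant at its lowest located minimum. For the step as a whole it gives a 10.6 kcal/mol reaction energy at PBE0-D3(BJ)/def2-SVP//B3LYP-D3(BJ)/def2-SVP in the gas phase, in electronic energy, between the reactant and the product, each at its lowest located minimum. With B3LYP-D3(BJ)/def2-SVP as the reference, PBE0-D3(BJ)/def2-SVP//B3LYP-D3(BJ)/def2-SVP gives a barrier, counted from the reactant at its lowest located minimum, that is 1.4 kcal/mol lower, in electronic energy in the gas phase.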